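Groups first, from the drawing: `C[N+:3](=[CH2:8])[CH-:5]/[C:6](C)=[C:9](/C1OCCO1)[CH3:7]>>C[N:3]([CH3:8])/[CH:5]=[C:6](/C)[C:9](C1OCCO1)=[CH2:7]`. N3 carries a methyl group and stands between two carbons: C8, a methylene end joined to it by a double bond, and C5, which bears one hydrogen and the formal negative charge, while the formal positive charge sits on N3. C5 is joined to C6, and C6 bears a methyl group of its own and a double bond to C9. C9 carries two substituents: C7, a methyl group holding H7, and a five-membered ring with two oxygens, attached through the ring carbon between those oxygens. On the right of the arrow, the former H7 stands on C8, and C8 is now a methyl group on a neutral nitrogen. So H7-C7 breaks and H7-C8 forms. Around them, as drawn, C7-C9 rises to a double bond, C6-C5 rises to a double bond, C9-C6 drops to a single bond and N3-C8 drops to a single bond.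

The step drawn here, read from left to right, is a [1,6] shift of hydrogen from a methyl group, cis to the dipole on the far carbon of the vinyl group, to the methylene end of a vinyl azomethine ylide, giving an N-methyl-1-aminodiene.

Open questions for these notes: how high is the barrier to moving H7 from C7 to C8? How large is the reaction energy? And how far apart do these values lie from one level to the next?

The saddle point and the minima on both sides were optimised at B3LYP-D3(BJ)/def2-SVP, and every other level below is a single point on those geometries. For the bookkeeping, unless something else is named, barriers are counted from the reactant at its lowest located minimum and given in electronic energy, in the gas phase, at B3LYP-D3(BJ)/def2-SVP. The level of the optimisation itself puts the step at a barrier of 3.7 kcal/mol at B3LYP-D3(BJ)/def2-SVP in the gas phase, in electronic energy, above the reactant at its lowest located minimum. From reactant to product it yields a -22.5 kcal/mol reaction energy at B3LYP-D3(BJ)/def2-SVP in the gas phase, in electronic energy, between the reactant and the product, each at its lowest located minimum.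

Now the single points, one functional after another, and the first of them has a barrier of 4.9 kcal/mol at M06-2X/6-31G(d)//B3LYP-D3(BJ)/def2-SVP in the gas phase, in electronic energy, above the reactant at its lowest located minimum. For the whole step it yields a -26.0 kcal/mol reaction energy at M06-2X/6-31G(d)//B3LYP-D3(BJ)/def2-SVP in the gas phase, in electronic energy, between the reactant and the product, each at its lowest located minimum. Set against B3LYP-D3(BJ)/def2-SVP, M06-2X/6-31G(d)//B3LYP-D3(BJ)/def2-SVP raises the barrier, counted from the reactant at its lowest located minimum, by 1.2 kcal/mol; both barriers are in electronic energy in the gas phase.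

Same functional, other basis set: here the step shows a barrier of 7.5 kcal/mol at M06-2X/def2-TZVP//B3LYP-D3(BJ)/def2-SVP in the gas phase, in electronic energy, above the reactant at its lowest located minimum. Reactant to product comes out as a -23.3 kcal/mol reaction energy at M06-2X/def2-TZVP//B3LYP-D3(BJ)/def2-SVP in the gas phase, in electronic energy, between the reactant and the product, each at its lowest located minimum. Set against B3LYP-D3(BJ)/def2-SVP, M06-2X/def2-TZVP//B3LYP-D3(BJ)/def2-SVP raises the barrier, counted from the reactant at its lowest located minimum, by 3.8 kcal/mol; both barriers are in electronic energy in the gas phase.

Then a new functional, whose single point has a barrier of 4.1 kcal/mol at ωB97X-D/def2-SVP//B3LYP-D3(BJ)/def2-SVP in the gas phase, in electronic energy, above the reactant at its lowest located minimum. The whole step comes to a -25.9 kcal/mol reaction energy at ωB97X-D/def2-SVP//B3LYP-D3(BJ)/def2-SVP in the gas phase, in electronic energy, between the reactant and the product, each at its lowest located minimum. Set against B3LYP-D3(BJ)/def2-SVP, ωB97X-D/def2-SVP//B3LYP-D3(BJ)/def2-SVP moves the barrier, counted from the reactant at its lowest located minimum, by 0.4 kcal/mol: the two values count as about the same; both barriers are in electronic energy in the gas phase.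

Same functional again, other basis set: this single point shows a barrier of 6.7 kcal/mol at ωB97X-D/def2-TZVP//B3LYP-D3(BJ)/def2-SVP in the gas phase, in electronic energy, above the reactant at its lowest located minimum. For reactant to product it yields a -24.0 kcal/mol reaction energy at ωB97X-D/def2-TZVP//B3LYP-D3(BJ)/def2-SVP in the gas phase, in electronic energy, between the reactant and the product, each at its lowest located minimum. Set against B3LYP-D3(BJ)/def2-SVP, ωB97X-D/def2-TZVP//B3LYP-D3(BJ)/def2-SVP raises the barrier, counted from the reactant at its lowest located minimum, by 3.0 kcal/mol; both barriers are in electronic energy in the gas phase.

The last single point to note down has a barrier of 4.8 kcal/mol at PBE0-D3(BJ)/def2-TZVP//B3LYP-D3(BJ)/def2-SVP in the gas phase, in electronic energy, above the reactant at its lowest located minimum. The whole step comes to a -20.1 kcal/mol reaction energy at PBE0-D3(BJ)/def2-TZVP//B3LYP-D3(BJ)/def2-SVP in the gas phase, in electronic energy, between the reactant and the product, each at its lowest located minimum. Set against B3LYP-D3(BJ)/def2-SVP, PBE0-D3(BJ)/def2-TZVP//B3LYP-D3(BJ)/def2-SVP raises the barrier, counted from the reactant at its lowest located minimum, by 1.1 kcal/mol; both barriers are in electronic energy in the gas phase.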